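`CC[C:8](C)=[C:9]=O.CCC[CH:6]=[O:1]>>CCC[C@@H:6]1[C@:8](C)(CC)[C:9](=O)[O:1]1`

`CO[C:8](C)=[C:9]=O.CCC[CH:6]=[O:1]>>CCC[C@@H:6]1[C@:8](C)(OC)[C:9](=O)[O:1]1`

Taken from left to right as drawn, the one reaction is a [2+2] cycloaddition of a ketene with a carbonyl compound to a beta-lactone and so is the other.

Both reactions share one partner on the left-hand side, the straight-chain aldehyde with its carbonyl carbon C6 and carbonyl oxygen O1. Facing it in each case stands a ketene whose terminal carbon C8 is doubly bonded to C9 and carries a methyl group. In the ethyl member the second substituent on C8 of the ketene is an ethyl group; in the methoxy member it is a methoxy group. On each right-hand side stands one molecule, a beta-lactone with a four-membered ring. That ring runs through C6, C8, C9 and O1. The right-hand side has two bonds that the left-hand side lacks: C8-C6 forms and C9-O1 forms. C8-C9 drops to a single bond, and C6-O1 drops to a single bond. All of this applies to both members. The one group that is changed is thus the ethyl or methoxy group, and it sits directly on an atom whose bonds change: on C8 of the ketene on the left-hand side, and on C8 of the ring on the right-hand side. The ethyl group is joined to C8 through carbon, the methoxy group through oxygen.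

A difference of 1.0 kcal/mol or less is too close to call; above that, the lower reaction energy is the more negative or less positive one; the reaction energies compared are electronic ones, from the single level B3LYP-D3(BJ)/def2-SVP; one definition serves both members: right-hand side less left-hand side, taken between the separate, relaxed molecules of the two sides; structures are not part of the comparison: reactants and products are the gas-phase ones in both media.

Taken in the gas phase, the reaction energy is -34.1 kcal/mol in the ethyl member's case and -42.7 kcal/mol in the methoxy member's; the difference comes to 8.6 kcal/mol, and the lower value belongs to the methoxy member.

The ethyl member has a reaction energy of -34.2 kcal/mol in a conductor-like polarizable continuum model of toluene, the methoxy member one of -42.1 kcal/mol: a difference of 7.9 kcal/mol, and the methoxy member lies lower.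

The difference, the methoxy member's reaction energy less the ethyl member's, is itself a reaction energy: that of a formal exchange, the methoxy member's reaction run forwards and the ethyl member's run backwards.

The step from the gas phase to the conductor-like model of toluene changes the reaction energy of the ethyl member by -0.1 kcal/mol and that of the methoxy member by +0.6 kcal/mol; that takes the difference from -8.6 kcal/mol to -7.9 kcal/mol: a change of 0.7 kcal/mol.

The count for this class covers 461 pairs built from 357 reactions: 0.2 kcal/mol is the median size of a difference's change, 0.2 kcal/mol that of a reaction energy's shift; in eight pairs out of ten the change is 0.4 kcal/mol or less; ranking is possible in the gas phase for 393 pairs: in the conductor-like model of toluene the ranking comes out the same in 387, opposite in none, too close to call in 6; that count includes this pair.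

For a pair of the class that was not counted, the difference in the gas phase is kept as the estimate in the conductor-like model of toluene, with 0.4 kcal/mol either way covering eight cases out of ten; of the 393 ranked pairs the ranking survives in 387; here the difference is no steadier than a single reaction energy, whose median shift is 0.2 kcal/mol against 0.2 kcal/mol; the counts compare one setting with the other and give no verdict on the continuum model.

This pair: a change of 0.7 kcal/mol in the difference, outside the 0.4 kcal/mol that covers eight pairs in ten; and the methoxy member keeps the lower reaction energy from the gas phase to the conductor-like model of toluene.

How often such an estimate holds was counted on some computed cases of the class; for further cases it may hold less often.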